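Notes to self on one radical step: `c1(nc([c:5]n1C)N(C[CH:4]=[CH2:8])C=O)C(=O)Nc1cn(c(C(=O)NCCN(C)C)n1)C>>c1n(C)c(nc1NC(=O)c1n(C)[c:5]2[CH2:8][CH:4]CN(c2n1)C=O)C(NCCN(C)C)=O`. C5 is a bare ring carbon of the imidazole, next to the methyl-bearing ring nitrogen and to the ring carbon that carries the formamide nitrogen. That nitrogen bears the formyl group and the allyl chain, whose methylene joins C4, and C4 is double-bonded to the terminal carbon C8. Two changes to track: C8-C5 forms, and C8-C4 turns into a single bond. The change drawn is a closure of a six-membered ring by an aryl radical onto an allyl group.

From the structures one would expect a very reactive radical at C5, since its unpaired electron should sit in an orbital with much s character. The forecaster reasoned that the new bond would be strong and the closure strongly exothermic, so the transition state should be early, with a long forming bond. The forecaster argued that the tether would add a cost over an unconstrained addition, since the alkene could not align perfectly with the radical orbital. A formamide nitrogen that preferred to stay planar should stiffen the chain as well.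

Now the geometry. For the alkene, the calculation finds C8-C4 at 1.32 Å at the reactant end of the path. The optimised saddle geometry shows C8-C5 at 2.40 Å in the transition state and C8-C4 at 1.34 Å in the transition structure. As for the forming bond, the guess of 2.30 Å for C8-C5 was 0.10 Å too short. The new ring carries C8-C5 measuring 1.49 Å in the path's last minimum and C8-C4 at 1.50 Å at the path's end.

Next, the height of the step: the measure is gas-phase electronic energy, from the path's first minimum. Behind both energies and geometries stands the neural network potential OrbMol v2. The closure has a 2.6 kcal/mol barrier. The blind forecast of 8.0 kcal/mol for the barrier ended up 5.4 kcal/mol too high. Where does the step finish? Its balance is a reaction energy of -45.7 kcal/mol, between the path's two minima. The path began from one initial conformer. The potential aims to copy ωB97M-V in def2-TZVPD.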